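Let us start with what the drawing shows. The dipole `C/[N+:6]([CH2-:3])=[CH:2]\C#N` has three reacting atoms in a row: C3 is an unsubstituted methylene end carrying the formal negative charge, N6 carries a methyl group and the formal positive charge, and C2 carries a cyano group. The alkene `CS(=O)(=O)/[CH:7]=[CH:1]/C` has a methylsulfonyl group on C7 and a methyl group on C1. Two new bonds, C2-C7 and C3-C1, close a five-membered ring, and C7-C1 and N6-C2 each drop to a single bond. The product is `C[C@@H]1CN(C)[C@H](C#N)[C@H]1S(C)(=O)=O`, and the saddle point we discuss is the exo one.

What would one expect from the structures alone? The forecaster reasoned that two sigma bonds are bought with two pi bonds, and that a charge-separated ylide becomes a neutral saturated amine, so the step should release a great deal of energy. For the barrier, the forecaster argued that the cyano group stabilises the dipole and should make it more sluggish. It reasoned that the sulfonyl group should help the alkene along, while the methyl group on C1 and the internal double bond should each add some cost. Weighing these, the forecaster expected a positive climb from the free partners.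

Now we need a convention: the level is ωB97M-V/def2-TZVP//B3LYP-D3(BJ)/def2-SVP in the gas phase and the energies are given in electronic energy, unless something else is named; a barrier is counted from the separated molecules. For this saddle point the calculation gives a -3.2 kcal/mol barrier in electronic energy above the separated molecules at ωB97M-V/def2-TZVP//B3LYP-D3(BJ)/def2-SVP in the gas phase. On that number, the blind forecast of 10.0 kcal/mol for the barrier in electronic energy above the separated molecules at ωB97M-V/def2-TZVP//B3LYP-D3(BJ)/def2-SVP in the gas phase was 13.2 kcal/mol too high. The ring closure comes with a reaction energy of -65.5 kcal/mol in electronic energy between the separate, relaxed molecules of the two sides at ωB97M-V/def2-TZVP//B3LYP-D3(BJ)/def2-SVP in the gas phase. The blind forecast of -42.0 kcal/mol for the reaction energy in electronic energy between the separate, relaxed molecules of the two sides at ωB97M-V/def2-TZVP//B3LYP-D3(BJ)/def2-SVP in the gas phase was 23.5 kcal/mol too high.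

The same saddle point can be quoted in other kinds of energy, and we go through them in turn. As a start, going from electronic energy to electronic energy with zero-point energy at B3LYP-D3(BJ)/def2-SVP in the gas phase raises the barrier, counted from the separated molecules, by 1.9 kcal/mol. The enthalpy of activation is the electronic climb with the zero-point and thermal energy terms of the vibrations, rotations and translations added on both sides. In our case going from electronic energy to enthalpy at B3LYP-D3(BJ)/def2-SVP in the gas phase raises the barrier, counted from the separated molecules, by 1.3 kcal/mol. Next comes the harmonic free energy, where we find a 12.1 kcal/mol barrier in free energy (harmonic, 1 atm) above the separated molecules at ωB97M-V/def2-TZVP//B3LYP-D3(BJ)/def2-SVP in the gas phase. With the other handling of the low modes we write down a 12.8 kcal/mol barrier in free energy (low modes after Grimme, 1 atm) above the separated molecules at ωB97M-V/def2-TZVP//B3LYP-D3(BJ)/def2-SVP in the gas phase. Changing the standard state as well leaves us with a 10.9 kcal/mol barrier in free energy (low modes after Grimme, 1 M) above the separated molecules at ωB97M-V/def2-TZVP//B3LYP-D3(BJ)/def2-SVP in the gas phase.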